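Which bonds have to be made in `C[c:5]1[n:9][n:11][cH:10][n:4][n:7]1.CS[C:1]#[C:6]C>>CS[C:1]1=[C:6](C)[C@H:10]2[N:11]=[N:9][C@:5]1(C)[N:7]=[N:4]2`, and how high is the barrier of this step?

Two bonds have to be made, C5-C1 and C10-C6. The step drawn here, read from left to right, is a Diels-Alder reaction of an azine with an alkyne. The azine is a six-membered ring of two carbons and four nitrogens, running C5, N9, N11, C10, N4, N7, with two nitrogens between C5 and C10 on each side. C5 carries a methyl group and C10 carries a hydrogen. In the alkyne, C1 bears a methylthio group and C6 bears a methyl group. C5-C1 joins the ring carbon with the methyl group to the alkyne carbon with the sulfur, and C10-C6 joins the ring carbon with the hydrogen to the alkyne carbon with the methyl group. In the ring, C5-N7, C5-N9, N4-C10 and N11-C10 each drop to a single bond, while N7-N4 and N9-N11 each rise to a double bond. The triple bond C1-C6 becomes a double bond. The product is bicyclic: bridgeheads C5 and C10 are linked by three two-atom bridges, C1-C6, N9-N11 and N7-N4.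

Barriers from the separated molecules, in electronic energy, in the gas phase, on geometries optimised at B3LYP-D3(BJ)/def2-SVP. The barrier of this step: 14.4 kcal/mol at B3LYP-D3(BJ)/def2-SVP; 18.7 kcal/mol at ωB97M-V/def2-TZVP; the move, +4.3 kcal/mol. Among the 182 steps of its class computed alike the median move is +4.5 kcal/mol; between +3.6 kcal/mol and +5.9 kcal/mol lie eight of ten: this step lies inside that span. What carries over to a next step computed alike is the barrier at B3LYP-D3(BJ)/def2-SVP plus the class's median, with an allowance of 1.4 kcal/mol, as an estimate of the barrier at ωB97M-V/def2-TZVP: it held in eight of ten or more of these steps. Left as they are, this step's two barriers are 4.3 kcal/mol apart; counting the median in, the sum is 18.9 kcal/mol, the distance 0.2 kcal/mol: within the allowance. The 182 steps counted include this step.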